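Note to self, start from the drawing: `CCS/[CH:4]=[CH:1]/[CH:8]=[CH2:9].FC(F)[CH:5]=[O:7]>>CCS[C@@H:4]1[CH:1]=[CH:8][CH2:9][C@@H:5](C(F)F)[O:7]1`. An ethylthio group sits on C4, one end of the diene; the other end, C9, is a plain methylene end. On the aldehyde, C5 carries the difluoromethyl group and one hydrogen, and O7 is the carbonyl oxygen. Across the arrow, C9-C5 forms and C4-O7 forms, so a ring of six members closes, and in the product C4 holds both the sulfur and O7. C8-C1 rises to a double bond, whereas C1-C4, C9-C8 and C5-O7 each drop to a single bond. The step drawn here, read from left to right, is a hetero-Diels-Alder reaction of a diene with a heterodienophile. The transition state is exo with respect to the difluoromethyl group, and its reacting atoms form a ring of six atoms.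

The saddle point and the minima on both sides were optimised at B3LYP-D3(BJ)/def2-SVP in the gas phase. Every other level here is a single point on those geometries. What is the barrier at the geometry's own level, what is the reaction energy, and what does each other level give for both?

What follows is electronic energy at B3LYP-D3(BJ)/def2-SVP in the gas phase, with each barrier counted from the separated molecules, wherever nothing else is named. The step comes out with a barrier of 5.4 kcal/mol above the separated molecules, in electronic energy at B3LYP-D3(BJ)/def2-SVP in the gas phase. Beside it stands a -36.8 kcal/mol reaction energy between the separate, relaxed molecules of the two sides, in electronic energy at B3LYP-D3(BJ)/def2-SVP in the gas phase.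

Next, the dispersion term comes off and the basis set stays. That leaves a barrier of 13.2 kcal/mol above the separated molecules, in electronic energy at B3LYP/def2-SVP//B3LYP-D3(BJ)/def2-SVP in the gas phase. Beside it stands a -28.9 kcal/mol reaction energy between the separate, relaxed molecules of the two sides, in electronic energy at B3LYP/def2-SVP//B3LYP-D3(BJ)/def2-SVP in the gas phase. At B3LYP-D3(BJ)/def2-SVP, in electronic energy, the D3(BJ) dispersion term lowers the barrier, counted from the separated molecules, by 7.8 kcal/mol.

Now swap the basis set on that same functional. The calculation has a barrier of 13.0 kcal/mol above the separated molecules, in electronic energy at B3LYP/6-31G(d)//B3LYP-D3(BJ)/def2-SVP in the gas phase. The two ends are then separated by a -28.7 kcal/mol reaction energy between the separate, relaxed molecules of the two sides, in electronic energy at B3LYP/6-31G(d)//B3LYP-D3(BJ)/def2-SVP in the gas phase. With B3LYP-D3(BJ)/def2-SVP as the reference, B3LYP/6-31G(d)//B3LYP-D3(BJ)/def2-SVP gives a barrier, counted from the separated molecules, that is 7.6 kcal/mol higher, in electronic energy in the gas phase.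

Then another functional, on the geometry's own basis set, with the dispersion term back in. Here the step shows a barrier of 3.7 kcal/mol above the separated molecules, in electronic energy at PBE0-D3(BJ)/def2-SVP//B3LYP-D3(BJ)/def2-SVP in the gas phase. Its companion is a -45.1 kcal/mol reaction energy between the separate, relaxed molecules of the two sides, in electronic energy at PBE0-D3(BJ)/def2-SVP//B3LYP-D3(BJ)/def2-SVP in the gas phase. With B3LYP-D3(BJ)/def2-SVP as the reference, PBE0-D3(BJ)/def2-SVP//B3LYP-D3(BJ)/def2-SVP gives a barrier, counted from the separated molecules, that is 1.7 kcal/mol lower, in electronic energy in the gas phase.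

The remaining level changes functional and basis set at once. The step carries a barrier of 13.2 kcal/mol above the separated molecules, in electronic energy at ωB97M-V/def2-TZVP//B3LYP-D3(BJ)/def2-SVP in the gas phase. Next to it stands a -36.0 kcal/mol reaction energy between the separate, relaxed molecules of the two sides, in electronic energy at ωB97M-V/def2-TZVP//B3LYP-D3(BJ)/def2-SVP in the gas phase. With B3LYP-D3(BJ)/def2-SVP as the reference, ωB97M-V/def2-TZVP//B3LYP-D3(BJ)/def2-SVP gives a barrier, counted from the separated molecules, that is 7.8 kcal/mol higher, in electronic energy in the gas phase.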